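Notes for later on this step: `C[Si:5](C)(C1CCC1)[CH2:2][C:9]#[N:3]>>C[Si:5](C)(C1CCC1)[N:3]=[C:9]=[CH2:2]`.

On first look at these structures, the forecaster pictured silicon bridging C2 and N3 at the transition state with C9 between them.

As drawn, from left to right, this step is a 1,3 shift of silicon from carbon to nitrogen in alpha-silyl nitriles.

As drawn, Si5 carries two methyl groups, a cyclobutyl ring and the methylene carbon C2. C2 is bonded to the cyano carbon C9, and C9 to N3 by a triple bond. On the right, Si5 sits on N3 and the chain C2, C9, N3 is cumulated, with two double bonds. So Si5-N3 forms and Si5-C2 breaks, C2-C9 rises to a double bond, and C9-N3 is double in place of triple.

Back to the forecast. The forecaster reasoned that a large silicon atom ready for extra coordination would tolerate such a bridge. It expected the nearly linear nitrile to have to bend and the silicon to be forced into a tight angle, and it concluded that the bridge would still cost energy. The forecaster judged the two methyl groups and the cyclobutyl ring to be simple alkyl substituents that would neither stabilize nor strongly destabilize the bridged silicon. It expected the methylene end to hold silicon reasonably well and the nitrogen lone pair to help start the new bond. The forecaster assumed a roughly thermoneutral reaction and a symmetric bridge, and it concluded that the transition state would sit near the middle of the path. It expected the breaking Si5-C2 to be stretched well beyond its normal length, and it expected the forming Si5-N3 to stay noticeably longer than a normal single bond.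

Now the calculation, bond by bond, beginning with the one that breaks. The optimised reactant has Si5-C2 measuring 1.92 Å at the reactant end of the path. The saddle point has Si5-C2 measuring 2.52 Å at the transition state. The forecast of 2.30 Å for Si5-C2 proved 0.22 Å too short.

Next the forming bond. The optimised product has Si5-N3 measuring 1.78 Å at the product end of the path. The saddle point shows Si5-N3 measuring 2.27 Å at the transition state, and the forecast of 2.05 Å for Si5-N3 proved 0.22 Å too short.

How far has each bond come at that point? For this question, by bond order is meant the Wiberg bond order in the IAO basis, by charge the IAO charge, at B3LYP-D3(BJ)/def2-SVP. The two bonds at silicon show an Si5-N3 bond order of 0.21 at the transition state and an Si5-C2 bond order of 0.21. The chain of three atoms shows a C2-C9 bond order of 1.34 and a C9-N3 bond order of 2.32. Si5-N3 has covered 24% of the way to its product bond order, and Si5-C2 has covered 76% of the way to its product bond order. On average the two forming and breaking bonds stand at 50% of their change in bond order. The blind forecast that the transition state would be central holds: this is a central transition state. Si5-C2 is further along than Si5-N3 at the transition state. Along the path the bonds change in one stage, and along the path Si5-C2 changes before Si5-N3.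

Charges go in pairs, each atom at both points. The migrating silicon has 1.11 e on Si5 at the reactant end of the path and 1.25 e on Si5 at the transition state. The nitrogen end has -0.26 e on N3 at the reactant end of the path and -0.39 e on N3 at the transition state. The methylene end has -0.56 e on C2 at the reactant end of the path and -0.54 e on C2 at the transition state.

Energies go last in these notes. For all of them, unless the sentence names something else, read every energy as free energy (low modes after Grimme, 1 M) at ωB97M-V/def2-TZVP on geometries from B3LYP-D3(BJ)/def2-SVP in the gas phase and every barrier as measured from the reactant at its lowest located minimum. The step as a whole comes out with a 7.1 kcal/mol reaction energy in free energy (low modes after Grimme, 1 M) between the reactant and the product, each at its lowest located minimum at ωB97M-V/def2-TZVP//B3LYP-D3(BJ)/def2-SVP in the gas phase. At this level the step is more uphill than the roughly thermoneutral reaction that the forecaster assumed. The climb to the saddle point comes out as a 50.8 kcal/mol barrier in free energy (low modes after Grimme, 1 M) above the reactant at its lowest located minimum at ωB97M-V/def2-TZVP//B3LYP-D3(BJ)/def2-SVP in the gas phase. The blind forecast of 36.0 kcal/mol for the barrier in free energy (low modes after Grimme, 1 M) above the reactant at its lowest located minimum at ωB97M-V/def2-TZVP//B3LYP-D3(BJ)/def2-SVP in the gas phase proved 14.8 kcal/mol too low.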